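We stand at the reactant end of the path, with every bond still as drawn, and we write the reaction across the board: `O=C(C(F)(F)F)[C:11]1=[CH:3][CH2:5][CH2:7][CH:2]=[CH:4]1.[CH2:13]=[CH2:8]>>O=C(C(F)(F)F)[c:11]1[cH:3][cH:5][cH:7][cH:2][cH:4]1.[CH3:13][CH3:8]`. The step drawn here, read from left to right, is a transfer of two hydrogens from a dihydroarene to an alkene, drawn as one step.

Let us read the left side atom by atom. The first molecule holds a six-membered carbon ring. Going round it we meet C11, C3, C5, C7, C2 and C4, and C4 closes back onto C11. C11 carries the one substituent, a carbonyl group that bears a trifluoromethyl group. C11 is double-bonded to C3, and C2 is double-bonded to C4. The remaining two ring atoms, C5 and C7, are saturated and bonded to each other, and each holds two hydrogens; the ones that move are H5 on C5 and H7 on C7. The other molecule is the alkene, with C13 double-bonded to C8.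

Now we compare the two sides of the arrow. We count two bonds that form and two that break: H5-C13 and H7-C8 are the new bonds, while H5-C5 and C7-H7 are lost. On the right the ring is a benzene ring that still carries its carbonyl group, and C13-C8 drops to a single bond, which leaves ethane. So H5 travels from C5 to C13, and H7 travels from C7 to C8. C5 and C7 are neighbours in the ring, C13 and C8 are neighbours in the alkene, and each of the four carbons deals in one named hydrogen.

We want energies and bond orders on the board, and two conventions come with them. Unless something else is named, an energy here is an electronic energy at B3LYP-D3(BJ)/def2-SVP in the gas phase, and a barrier is counted from the complex of the two partners. Bond orders are Wiberg bond orders in the IAO basis and charges are IAO charges.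

We mark the four bonds to H5 and H7 and follow them along the path. In the calculation, at 50% of the stretch of the path in which the bonds change the electronic energy at B3LYP-D3(BJ)/def2-SVP in the gas phase is 26.6 kcal/mol above the complex of the two partners, with H5-C13 at 1.47 Å (bond order 0.35), H7-C8 at 1.53 Å (0.30), H5-C5 at 1.29 Å (0.56), C7-H7 at 1.24 Å (0.63). Where does the transition state lie? The transition state lies at 52% of the stretch of the path in which the bonds change. Judged by how far the bond changes have come, the transition state is early. How high is that saddle point? For this step we write down a barrier of 26.8 kcal/mol in electronic energy above the complex of the two partners at B3LYP-D3(BJ)/def2-SVP in the gas phase. Next to it we write a barrier of 36.2 kcal/mol in electronic energy above the complex of the two partners at ωB97M-V/def2-TZVP//B3LYP-D3(BJ)/def2-SVP in the gas phase.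

Do H5-C13 and H7-C8 change together or one after the other? Along the path H5-C13 and H7-C8 change together. And what of H5-C5 and C7-H7, the two bonds that the ring gives up? Along the path H5-C5 and C7-H7 change together. The path runs in one stage.

Then we pass over the barrier to its other side and read the same four bonds again. There, at 74% of the stretch of the path in which the bonds change the electronic energy at B3LYP-D3(BJ)/def2-SVP in the gas phase is 0.4 kcal/mol below the complex of the two partners, with H5-C13 at 1.11 Å (bond order 0.83), H7-C8 at 1.13 Å (0.81), H5-C5 at 1.68 Å (0.12), C7-H7 at 1.65 Å (0.14). The point at 74% of that stretch is not the path's end: its energy stands 41.2 kcal/mol above the minimum at the product end of the path. The calculation gives a reaction energy of -41.6 kcal/mol in electronic energy between the minima at the two ends of the path at B3LYP-D3(BJ)/def2-SVP in the gas phase.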